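`FC(F)(F)[C:2]1=[C:4](c2cccc(Cl)c2)[CH2:6][N:7]=[N:9][CH2:3]1`

Two bonds have to break in this step, C6-N7 and C3-N9, and the drawing is `FC(F)(F)[C:2]1=[C:4](c2cccc(Cl)c2)[CH2:6][N:7]=[N:9][CH2:3]1>>FC(F)(F)[C:2]([C:4](c1cccc(Cl)c1)=[CH2:6])=[CH2:3].[N:7]#[N:9]`. The starting ring has six atoms: C2, C4, C6, N7, N9 and C3. The trifluoromethyl group stands on C2 and the chlorophenyl ring on C4, while C3 and C6 are methylene carbons, each tied to one nitrogen. With C6-N7 and C3-N9 broken, N7 and N9 leave as a molecule of nitrogen. The carbon chain then reorganises: C6-C4 rises to a double bond, C2-C3 rises to a double bond, and C4-C2 drops to a single bond, while in the departing nitrogen N7-N9 rises to a triple bond. As drawn, from left to right, this step is a retro-Diels-Alder loss of dinitrogen from a 3,6-dihydropyridazine to a diene.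

Anyone planning to use this ring as a source of the diene wants a height for this barrier. The saddle point and the minima on both sides were optimised at B3LYP-D3(BJ)/def2-SVP, and every other level here is a single point on those geometries. How high is the barrier at the level of the geometries? What do the other levels give for the same structures? Unless something else is named, an energy here is an electronic energy at B3LYP-D3(BJ)/def2-SVP in the gas phase, and a barrier is counted from the reactant at its lowest located minimum. The level that found the geometries returns a barrier of 10.6 kcal/mol in electronic energy above the reactant at its lowest located minimum at B3LYP-D3(BJ)/def2-SVP in the gas phase. The first single point gives a barrier of 10.9 kcal/mol in electronic energy above the reactant at its lowest located minimum at B3LYP/def2-SVP//B3LYP-D3(BJ)/def2-SVP in the gas phase. The second gives a barrier of 16.1 kcal/mol in electronic energy above the reactant at its lowest located minimum at ωB97X-D/def2-SVP//B3LYP-D3(BJ)/def2-SVP in the gas phase.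

Next comes the balance between the two sides, the ring against the diene and nitrogen. For the level of the geometries, the calculation has a -29.6 kcal/mol reaction energy in electronic energy between the separate, relaxed molecules of the two sides at B3LYP-D3(BJ)/def2-SVP in the gas phase. The first single point brings a -33.4 kcal/mol reaction energy in electronic energy between the separate, relaxed molecules of the two sides at B3LYP/def2-SVP//B3LYP-D3(BJ)/def2-SVP in the gas phase. The second brings a -27.9 kcal/mol reaction energy in electronic energy between the separate, relaxed molecules of the two sides at ωB97X-D/def2-SVP//B3LYP-D3(BJ)/def2-SVP in the gas phase.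

Back to the barrier, the number a synthetic chemist reads before anything else. How far does each single point stand from the level of the geometries? Taking the dispersion term by itself, at B3LYP-D3(BJ)/def2-SVP, in electronic energy, the D3(BJ) dispersion term moves the barrier, counted from the reactant at its lowest located minimum, by 0.3 kcal/mol, which counts as about the same. For the remaining level, in electronic energy in the gas phase, the change from B3LYP-D3(BJ)/def2-SVP to ωB97X-D/def2-SVP//B3LYP-D3(BJ)/def2-SVP raises the barrier, counted from the reactant at its lowest located minimum, by 5.5 kcal/mol. Outside that comparison, ωB97M-V/def2-TZVP, which benchmarks usually find more accurate, gives this step a reaction energy of -36.1 kcal/mol on the same geometries.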